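On the alkene side of `N#Cc1cccc([N:1]=[N+:2]=[N-:8])c1.CS(=O)(=O)[C:7](C)=[CH2:4]>>CS(=O)(=O)[C@@:7]1(C)[N:1](c2cccc(C#N)c2)[N:2]=[N:8][CH2:4]1`, C7 bears a methyl group and a methylsulfonyl group, while C4 is a bare methylene end. On the azide side, N1 is bonded to a benzene ring with a cyano group meta to it, and N8 is the terminal nitrogen.

As drawn, from left to right, this step is a 1,3-dipolar cycloaddition of an azide to an alkene.

Which bonds must change? N1-C7 and N8-C4 are the two bonds that form, closing a ring of five atoms. C7-C4 drops to a single bond, and so does N1-N2.

What should the groups do to the barrier? The forecaster reasoned that the sulfone on C7 would lower the empty orbital of the alkene and make it a reasonable partner for the azide. It thought that the methyl group on C7 would add some cost at the quaternary carbon forming there. Mistaking N8 for the nucleophilic end, which in an azide is the substituted nitrogen, here N1, it judged that the cyano group would make the azide somewhat less nucleophilic at N8 and slightly help what it took for the electrophilic end, and it expected the two effects to cancel roughly. The forecaster concluded that these groups would leave the barrier close to that of a simple alkene.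

And the energy of the whole step? The forecaster reasoned that two new bonds would compensate for the lost alkene pi bond and the azide's cumulated pi system. It expected a clearly exothermic step.

How high is the climb? The setting, unless another is named: electronic energy, ωB97M-V/def2-TZVP//B3LYP-D3(BJ)/def2-SVP, the gas phase, with a barrier measured from the separated molecules. The calculation finds a barrier that comes to 17.4 kcal/mol above the separated molecules, in electronic energy at ωB97M-V/def2-TZVP//B3LYP-D3(BJ)/def2-SVP in the gas phase. The blind forecast of 22.0 kcal/mol for the barrier in electronic energy above the separated molecules at ωB97M-V/def2-TZVP//B3LYP-D3(BJ)/def2-SVP in the gas phase lies 4.6 kcal/mol over the calculated value.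

How much does that number depend on the method? Keeping the structures of the saddle point and of the minima on both sides as B3LYP-D3(BJ)/def2-SVP gave them, the barrier in electronic energy above the separated molecules in the gas phase is 9.0 kcal/mol at B3LYP-D3(BJ)/def2-SVP, 9.3 kcal/mol at B3LYP-D3(BJ)/6-31G(d), 15.7 kcal/mol at M06-2X/6-311+G(d,p), 20.5 kcal/mol at M06-2X/def2-TZVP and 17.4 kcal/mol at ωB97M-V/def2-TZVP. Now each shift in turn. With B3LYP-D3(BJ)/def2-SVP as the reference, B3LYP-D3(BJ)/6-31G(d)//B3LYP-D3(BJ)/def2-SVP moves the barrier, counted from the separated molecules, by no more than 0.3 kcal/mol, in electronic energy in the gas phase: the two values count as about the same. A second functional enters next: with B3LYP-D3(BJ)/def2-SVP as the reference, M06-2X/6-311+G(d,p)//B3LYP-D3(BJ)/def2-SVP gives a barrier, counted from the separated molecules, that is 6.7 kcal/mol higher, in electronic energy in the gas phase. The other basis set of that functional comes after it: with B3LYP-D3(BJ)/def2-SVP as the reference, M06-2X/def2-TZVP//B3LYP-D3(BJ)/def2-SVP gives a barrier, counted from the separated molecules, that is 11.5 kcal/mol higher, in electronic energy in the gas phase.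

What does a continuum medium do? Two models of each of two solvents answer this. At B3LYP-D3(BJ)/def2-SVP, in electronic energy, a conductor-like polarizable continuum model of toluene in place of the gas phase raises the barrier, counted from the separated molecules, by 1.3 kcal/mol, and at B3LYP-D3(BJ)/def2-SVP, in electronic energy, the SMD (solvation model based on density) continuum model of toluene in place of the gas phase moves the barrier, counted from the separated molecules, by 0.3 kcal/mol: the two values count as about the same. At B3LYP-D3(BJ)/def2-SVP, in electronic energy, a conductor-like polarizable continuum model of acetonitrile in place of the gas phase raises the barrier, counted from the separated molecules, by 2.3 kcal/mol, and at B3LYP-D3(BJ)/def2-SVP, in electronic energy, the SMD (solvation model based on density) continuum model of acetonitrile in place of the gas phase moves the barrier, counted from the separated molecules, by 0.7 kcal/mol: the two values count as about the same.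

Where does the step lead? The path ends in a -18.0 kcal/mol reaction energy between the minima at the two ends of the path, in electronic energy at ωB97M-V/def2-TZVP//B3LYP-D3(BJ)/def2-SVP in the gas phase. The geometry's own method shows a -13.8 kcal/mol reaction energy between the minima at the two ends of the path, in electronic energy at B3LYP-D3(BJ)/def2-SVP in the gas phase. The two sides show a -30.2 kcal/mol reaction energy between the separate, relaxed molecules of the two sides, in electronic energy at ωB97M-V/def2-TZVP//B3LYP-D3(BJ)/def2-SVP in the gas phase. The blind forecast of -26.0 kcal/mol for the reaction energy in electronic energy between the separate, relaxed molecules of the two sides at ωB97M-V/def2-TZVP//B3LYP-D3(BJ)/def2-SVP in the gas phase lies 4.2 kcal/mol over the calculated value.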